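The bonds at stake in `Clc1ccc([C@@H:3]2[CH2:9][CH:2]=[N:8]2)cc1>>Clc1ccc(/[CH:3]=[N:8]/[CH:2]=[CH2:9])cc1` are C9-C3, C9-C2, N8-C3 and C2-N8. C9-C3 breaks. C9-C2 rises to a double bond, N8-C3 rises to a double bond, and C2-N8 drops to a single bond. In the reactant, C3, C9, C2 and N8 make up a four-membered ring, and C3 carries the chlorophenyl group. The product is an open chain with N8 between C3 and C2. The step drawn here, read from left to right, is a four-electron ring opening of a 1-azetine.

The saddle point of this step and the minima on both sides were optimised at B3LYP-D3(BJ)/def2-SVP, and every other level named below is a single point on those geometries. How high does the saddle point stand, and what energy separates the two sides? What follows is electronic energy at B3LYP-D3(BJ)/def2-SVP in the gas phase wherever nothing else is named, with each barrier counted from the reactant at its lowest located minimum. The calculation finds a barrier in electronic energy above the reactant at its lowest located minimum at B3LYP-D3(BJ)/def2-SVP in the gas phase that comes to 25.7 kcal/mol. For the opening from side to side it gives a -16.0 kcal/mol reaction energy in electronic energy between the separate, relaxed molecules of the two sides at B3LYP-D3(BJ)/def2-SVP in the gas phase.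

What does B3LYP-D3(BJ)/6-31G(d) give, a level that differs from the geometry's own in its basis set alone? This single point carries a barrier in electronic energy above the reactant at its lowest located minimum at B3LYP-D3(BJ)/6-31G(d)//B3LYP-D3(BJ)/def2-SVP in the gas phase that comes to 26.4 kcal/mol. Between the two sides stands a -14.3 kcal/mol reaction energy in electronic energy between the separate, relaxed molecules of the two sides at B3LYP-D3(BJ)/6-31G(d)//B3LYP-D3(BJ)/def2-SVP in the gas phase. How large is the shift in the barrier? Set against B3LYP-D3(BJ)/def2-SVP, B3LYP-D3(BJ)/6-31G(d)//B3LYP-D3(BJ)/def2-SVP moves the barrier, counted from the reactant at its lowest located minimum, by 0.6 kcal/mol, which counts as about the same, both in electronic energy in the gas phase.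

What do M06-2X/6-311+G(d,p) and M06-2X/6-31G(d) give, two levels that differ from each other in basis set alone? The first of these single points carries a barrier in electronic energy above the reactant at its lowest located minimum at M06-2X/6-311+G(d,p)//B3LYP-D3(BJ)/def2-SVP in the gas phase that comes to 29.2 kcal/mol. For the two sides it has a -10.6 kcal/mol reaction energy in electronic energy between the separate, relaxed molecules of the two sides at M06-2X/6-311+G(d,p)//B3LYP-D3(BJ)/def2-SVP in the gas phase. Set against B3LYP-D3(BJ)/def2-SVP, M06-2X/6-311+G(d,p)//B3LYP-D3(BJ)/def2-SVP raises the barrier, counted from the reactant at its lowest located minimum, by 3.4 kcal/mol, both in electronic energy in the gas phase. The second single point carries a barrier in electronic energy above the reactant at its lowest located minimum at M06-2X/6-31G(d)//B3LYP-D3(BJ)/def2-SVP in the gas phase that comes to 30.6 kcal/mol. Its two sides are separated by a -9.7 kcal/mol reaction energy in electronic energy between the separate, relaxed molecules of the two sides at M06-2X/6-31G(d)//B3LYP-D3(BJ)/def2-SVP in the gas phase. Set against B3LYP-D3(BJ)/def2-SVP, M06-2X/6-31G(d)//B3LYP-D3(BJ)/def2-SVP raises the barrier, counted from the reactant at its lowest located minimum, by 4.9 kcal/mol, both in electronic energy in the gas phase.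

One level remains: what does ωB97X-D/6-311+G(d,p) give for this saddle point? The calculation arrives at a barrier in electronic energy above the reactant at its lowest located minimum at ωB97X-D/6-311+G(d,p)//B3LYP-D3(BJ)/def2-SVP in the gas phase that comes to 30.6 kcal/mol. The opening from side to side comes with a -8.7 kcal/mol reaction energy in electronic energy between the separate, relaxed molecules of the two sides at ωB97X-D/6-311+G(d,p)//B3LYP-D3(BJ)/def2-SVP in the gas phase. And the shift for this last single point? Set against B3LYP-D3(BJ)/def2-SVP, ωB97X-D/6-311+G(d,p)//B3LYP-D3(BJ)/def2-SVP raises the barrier, counted from the reactant at its lowest located minimum, by 4.8 kcal/mol, both in electronic energy in the gas phase.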